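The bonds to be broken and made can all be read from this drawing: `O=[C:2]1[CH2:3]/[C:9](=C\OC(F)(F)F)[O:8]1>>O=[C:2]=[CH2:3].FC(F)(F)OC=[C:9]=[O:8]`. As drawn, from left to right, this step is a [2+2] cycloreversion of a 4-alkylidene beta-lactone to two ketenes.

The two bonds that break are C3-C9 and C2-O8, and both belong to the ring of the reactant `O=[C:2]1[CH2:3]/[C:9](=C\OC(F)(F)F)[O:8]1`. That ring has four atoms: C2, C3, C9 and O8. C2 is the lactone carbonyl carbon, with its carbonyl oxygen outside the ring and O8 as its ring partner. C3 is the ring methylene carbon, carrying two hydrogens. C9 carries an exocyclic double bond to a carbon with one hydrogen, and that carbon bears the trifluoromethoxy group through its oxygen. No new bond joins two atoms that stand apart in the reactant. What is new on the product side are second bonds between atoms already joined: C3-C2 rises to a double bond, and O8-C9 rises to a double bond. One product is ketene, `[CH2:3]=[C:2]=O`, made up of C2 with its carbonyl oxygen and C3 as the methylene end. The other product is `[O:8]=[C:9]=COC(F)(F)F`, a ketene in which O8 is the carbonyl oxygen on C9, and the carbon at its other end bears the hydrogen and the trifluoromethoxy group.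

By reaction energy is meant the difference between the separate, relaxed molecules of the two sides; the geometries come from B3LYP-D3(BJ)/def2-SVP and stay the same at both levels; the energies are electronic, in the gas phase. For this step the calculation gives a reaction energy of 35.6 kcal/mol at B3LYP-D3(BJ)/def2-SVP and of 29.4 kcal/mol at B3LYP-D3(BJ)/def2-TZVP, a shift of -6.2 kcal/mol. Within the class, over 54 counted steps, the same change of level shifts the reaction energy by -6.3 kcal/mol in the median, by -7.4 kcal/mol to -6.0 kcal/mol in eight of ten; this step, one of those counted, lies inside that span. Given a further step of the class, take 6.3 kcal/mol off the value at B3LYP-D3(BJ)/def2-SVP, and the result estimates its reaction energy at B3LYP-D3(BJ)/def2-TZVP, allowing 1.1 kcal/mol (how far the span above reaches from its median); that margin is on the change of level alone. On this step: 35.6 kcal/mol less 6.3 kcal/mol gives 29.3 kcal/mol; the value computed at B3LYP-D3(BJ)/def2-TZVP is 29.4 kcal/mol; the difference, 0.1 kcal/mol, is inside the margin.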